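`C[CH:4]=[N+:2]=[N-:7].CC(=O)N=[C:6]=[S:3]`

The bonds to be made are C4-C6 and N7-S3, and the reaction that calls for them is `C[CH:4]=[N+:2]=[N-:7].CC(=O)N=[C:6]=[S:3]>>CC(=O)/N=[C:6]1\[C@@H:4](C)[N:2]=[N:7][S:3]1`. Neither partner is drawn as losing a link outright, yet C4-N2 drops to a single bond and C6-S3 drops to a single bond. In the diazo reactant, N7 is the terminal nitrogen with a formal negative charge and N2 the central nitrogen with a formal positive charge. C6 is the central carbon of the isothiocyanate. The drawn product holds a five-membered ring of C6, C4, N2, N7 and S3, with the methyl group on C4 and the nitrogen bearing the acetyl group doubly bonded to C6 outside the ring.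

The step drawn here, read from left to right, is a 1,3-dipolar cycloaddition of a diazo compound to an isothiocyanate.

The saddle point and the minima on both sides were optimised at B3LYP-D3(BJ)/def2-SVP, and each further level in this discussion is a single point on those geometries. What is the barrier at each level, and what is the reaction energy? How far does each barrier stand from the one at the geometry's own level? The discussion covers these levels and this one saddle point, and it ranks none of them.

Unless something else is named, an energy here is an electronic energy at B3LYP-D3(BJ)/def2-SVP in the gas phase and a barrier is counted from the separated molecules. On the optimised structures, the calculation gives a barrier that comes to 5.5 kcal/mol in electronic energy above the separated molecules at B3LYP-D3(BJ)/def2-SVP in the gas phase. For the step as a whole, the same structures yield a reaction energy that comes to -14.5 kcal/mol in electronic energy between the separate, relaxed molecules of the two sides at B3LYP-D3(BJ)/def2-SVP in the gas phase.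

The next two levels change only the basis set. The first of this pair brings a barrier that comes to 3.1 kcal/mol in electronic energy above the separated molecules at B3LYP-D3(BJ)/6-31G(d)//B3LYP-D3(BJ)/def2-SVP in the gas phase. With B3LYP-D3(BJ)/def2-SVP as the reference, B3LYP-D3(BJ)/6-31G(d)//B3LYP-D3(BJ)/def2-SVP gives a barrier, counted from the separated molecules, that is 2.4 kcal/mol lower, in electronic energy in the gas phase. Its figure for the step as a whole is a reaction energy that comes to -19.4 kcal/mol in electronic energy between the separate, relaxed molecules of the two sides at B3LYP-D3(BJ)/6-31G(d)//B3LYP-D3(BJ)/def2-SVP in the gas phase.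

The second of the pair brings a barrier that comes to 7.6 kcal/mol in electronic energy above the separated molecules at B3LYP-D3(BJ)/def2-TZVP//B3LYP-D3(BJ)/def2-SVP in the gas phase. With B3LYP-D3(BJ)/def2-SVP as the reference, B3LYP-D3(BJ)/def2-TZVP//B3LYP-D3(BJ)/def2-SVP gives a barrier, counted from the separated molecules, that is 2.1 kcal/mol higher, in electronic energy in the gas phase. Its figure for the step as a whole is a reaction energy that comes to -14.0 kcal/mol in electronic energy between the separate, relaxed molecules of the two sides at B3LYP-D3(BJ)/def2-TZVP//B3LYP-D3(BJ)/def2-SVP in the gas phase.

Two levels remain, and both replace the functional. The first of these brings a barrier that comes to 4.9 kcal/mol in electronic energy above the separated molecules at M06-2X/6-31G(d)//B3LYP-D3(BJ)/def2-SVP in the gas phase. With B3LYP-D3(BJ)/def2-SVP as the reference, M06-2X/6-31G(d)//B3LYP-D3(BJ)/def2-SVP moves the barrier, counted from the separated molecules, by no more than 0.6 kcal/mol, in electronic energy in the gas phase: the two values count as about the same. Its figure for the step as a whole is a reaction energy that comes to -21.7 kcal/mol in electronic energy between the separate, relaxed molecules of the two sides at M06-2X/6-31G(d)//B3LYP-D3(BJ)/def2-SVP in the gas phase.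

The other brings a barrier that comes to 6.5 kcal/mol in electronic energy above the separated molecules at M06-2X/6-311+G(d,p)//B3LYP-D3(BJ)/def2-SVP in the gas phase. Its figure for the step as a whole is a reaction energy that comes to -18.3 kcal/mol in electronic energy between the separate, relaxed molecules of the two sides at M06-2X/6-311+G(d,p)//B3LYP-D3(BJ)/def2-SVP in the gas phase.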